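`C/[CH:4]=[CH:2]/[CH:7]=[CH2:9].C[C:5](C(=O)C(F)(F)F)=[CH2:1]`

Six atoms make up the ring in which the bonds change: C9, C7, C2, C4, C5 and C1. What exactly is being joined here? The reaction as drawn is `C/[CH:4]=[CH:2]/[CH:7]=[CH2:9].C[C:5](C(=O)C(F)(F)F)=[CH2:1]>>C[C@H:4]1[CH:2]=[CH:7][CH2:9][CH2:1][C@@:5]1(C)C(=O)C(F)(F)F`. As drawn, from left to right, this step is a Diels-Alder reaction. Partner A is `[CH2:9]=[CH:7]/[CH:2]=[CH:4]/C`, which bears C2, C4, C7 and C9, and partner B is `[CH2:1]=[C:5](C)C(=O)C(F)(F)F`, which bears C1 and C5.

Start with what the drawing alone can settle. Two bonds form, C9-C1 and C4-C5. C7-C2 rises to a double bond, while C9-C7, C2-C4 and C1-C5 each drop to a single bond. C9 and C1 are both methylene ends. C4 carries a methyl group, and C5 carries a methyl group and the trifluoroacetyl group. The two new bonds therefore join quite different pairs of carbons. The drawing leaves the rest open. Do both bonds form at one pace, or does one run ahead? Is there an intermediate on the way? What does the step cost, and where does it end?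

The transition state is endo, with the carbonyl of the trifluoroacetyl group s-cis to the C1-C5 double bond. How long are the forming bonds there? The optimised structure has 2.00 Å for C9-C1 and 2.94 Å for C4-C5 at the transition state. The finished ring has a C9-C1 distance of 1.53 Å at the product end of the path and a C4-C5 distance of 1.57 Å. Distance is one measure, and for a second one, bond orders are Wiberg bond orders in the IAO basis and charges are IAO charges, at B3LYP-D3(BJ)/def2-SVP. How far has each new bond come? The saddle point carries a C9-C1 bond order of 0.50 at the transition state and a C4-C5 bond order of 0.11. C9-C1 has covered 48% of the way to its product bond order, and C4-C5 has covered 12% of the way to its product bond order. Along the path C4-C5 lags behind C9-C1. Where between reactant and product does this structure lie? This is an early transition state. And the intermediate? The path runs in two stages through a single transition state, with no minimum between them.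

What of the bonds that only change their order? Along partner A the saddle point has a C7-C2 bond order of 1.29 at the transition state, a C9-C7 bond order of 1.43 and a C2-C4 bond order of 1.64. Partner B has a C1-C5 bond order of 1.39.

Does charge move across the contact between C9 and C1? Partner A offers C9 with a charge of -0.29 e at the reactant end of the path and C9 with a charge of -0.25 e at the transition state. Partner B offers C1 with a charge of -0.22 e at the reactant end of the path and C1 with a charge of -0.22 e at the transition state.

Now the cost. Unless something else is named, barriers are counted from the separated molecules and given in electronic energy, in the gas phase, at ωB97M-V/def2-TZVP//B3LYP-D3(BJ)/def2-SVP. The calculation arrives at a barrier of 15.2 kcal/mol at ωB97M-V/def2-TZVP//B3LYP-D3(BJ)/def2-SVP in the gas phase, in electronic energy, above the separated molecules. A sceptic asks how firm that figure is. Level after level on the same structures (the saddle point and the minima on both sides, from B3LYP-D3(BJ)/def2-SVP), the barrier in electronic energy above the separated molecules in the gas phase reads 7.0 kcal/mol at B3LYP-D3(BJ)/def2-SVP, 17.7 kcal/mol at B3LYP/6-31G(d), 12.0 kcal/mol at M06-2X/6-311+G(d,p), 10.8 kcal/mol at ωB97X-D/def2-SVP and 15.2 kcal/mol at ωB97M-V/def2-TZVP. Does a surrounding continuum disturb the picture? Going from the gas phase to the SMD (solvation model based on density) continuum model of toluene at B3LYP-D3(BJ)/def2-SVP, in electronic energy, moves the barrier, counted from the separated molecules, by 0.1 kcal/mol: the two values count as about the same. What does it cost to bend each partner into shape, and what comes back from their contact? The 14.0 kcal/mol of electronic energy to distort partner A, the 14.2 kcal/mol of electronic energy to distort partner B and the electronic interaction energy of -21.2 kcal/mol between them add up to the barrier of 7.0 kcal/mol in electronic energy above the separated molecules at B3LYP-D3(BJ)/def2-SVP in the gas phase. Where does the step end? It closes with a -41.7 kcal/mol reaction energy at ωB97M-V/def2-TZVP//B3LYP-D3(BJ)/def2-SVP in the gas phase, in electronic energy, between the separate, relaxed molecules of the two sides.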